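Let us start with what stands on the board. The reactant is `C=[C:3]=[CH:8][C:7](=[O:5])[O:2]O`, and the product we are heading for is `C=[C:3]([O:2]O)[CH:8]=[C:7]=[O:5]`. C3 is the middle carbon of a cumulated pair of double bonds: on one side a terminal methylene end, on the other C8, which carries one hydrogen. C8 is joined to C7, the carbonyl carbon, and C7 bears the doubly bonded O5 as well as O2. O2 in turn carries a hydroxyl group, so we have a hydroperoxy unit hanging on the acyl carbon.

Which bonds must change? O2-C3 forms. C7-O2 breaks. As drawn, C8-C3 drops to a single bond and C7-C8 rises to a double bond. The hydroperoxy unit moves over as a whole, and the reacting atoms O2, C7, C8 and C3 form a ring of four atoms at the transition state.

What would one expect from the drawing alone? The forecaster reasoned that a shift through so small a ring should cost a high barrier. It reasoned that C3 should be open to attack by O2, so the new bond to C3 should build up before the bond to C7 gives way. The forecaster pictured an addition and an elimination folded into one transition state, so the path should run in two stages. The forecaster judged the product side to be the costlier one, so the transition state should be late.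

Now we walk along the path. Two conventions go up in the corner of the board. For the energies, barriers are counted from the minimum at the reactant end of the path; unless something else is named they are given in electronic energy, in the gas phase, at B3LYP-D3(BJ)/def2-SVP. For the bonds, by bond order is meant the Wiberg bond order in the IAO basis, by charge the IAO charge.

We look at O2 at the reactant end of the stretch, and ask where it stands relative to its old partner C7 and its new partner C3. In the calculation, 1% into the stretch of the path in which the bonds change, the electronic energy at B3LYP-D3(BJ)/def2-SVP in the gas phase stands at 10.2 kcal/mol above the minimum at the reactant end of the path; O2-C3 is 2.57 Å long (bond order 0.01), C7-O2 is 1.39 Å long (0.96).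

Next we want the top. On the location of the saddle point, the transition state lies at 60% of the stretch of the path in which the bonds change. The climb to it comes out as a 43.5 kcal/mol barrier in electronic energy above the minimum at the reactant end of the path at B3LYP-D3(BJ)/def2-SVP in the gas phase. A single-point energy on the same geometry gives a 45.9 kcal/mol barrier in electronic energy above the minimum at the reactant end of the path at ωB97M-V/def2-TZVP//B3LYP-D3(BJ)/def2-SVP in the gas phase. As to the height, the blind forecast of 42.0 kcal/mol for the barrier in electronic energy above the minimum at the reactant end of the path at B3LYP-D3(BJ)/def2-SVP in the gas phase was 1.5 kcal/mol too low, which counts as a hit.

How does the top sit among the bond changes? The blind forecast that the transition state would be late does not hold: judged by how far the bond changes have come, the transition state is central.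

Then the sequence of the two oxygen bonds. The computed bond orders tell us that O2-C3 is half changed at 62% of the stretch of the path in which the bonds change, and that C7-O2 is half changed at 64% of that stretch. Concerning which of them moves when, the blind forecast that O2-C3 would change before C7-O2 along the path stays open: the calculation does not settle it.

And the overall form of the path? Here the forecast that the path would run in two stages holds: the path runs in two stages through a single transition state, with no minimum between them.

What remains is the product end, where we ask again where O2 stands between C3 and C7. The optimised path shows that 99% into the stretch of the path in which the bonds change, the electronic energy at B3LYP-D3(BJ)/def2-SVP in the gas phase stands at 16.7 kcal/mol above the minimum at the reactant end of the path; O2-C3 is 1.41 Å long (bond order 0.96), C7-O2 is 2.25 Å long (0.06).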